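`C[CH:8]1CNC(=O)[CH:4]1[C-:5]=[NH2+:6]`

C8-C5 has to be made and C8-C4 has to be broken in `C[CH:8]1CNC(=O)[CH:4]1[C-:5]=[NH2+:6]>>C[CH:8]1CNC(=O)[CH:4]=[C:5]1[NH2:6]`. The bonds that change in this step: a carbon-carbon bond forms, a carbon-carbon bond breaks, a carbon-carbon single bond becomes a double bond and a carbon-nitrogen double bond becomes a single bond; the members of its class, steps that start from one molecule, drawn from a public data set and recomputed here, share this pattern. Of a structure only the changing bonds, and which of them have an atom in common, decide on membership; 9 non-hydrogen atoms is the largest member's size.

Notes to self on what is drawn. The reactant is a five-membered ring amide: C4, C8, a methylene carbon, the ring nitrogen with its hydrogen and the carbonyl carbon, with the C8-C4 bond as one side of the ring. C8 carries a methyl group and one hydrogen, and its other ring neighbour is the methylene carbon. C4 carries one hydrogen and stands next to the carbonyl carbon. Its one substituent outside the ring is C5, which has no hydrogen and bears a formal negative charge. C5 is double-bonded to N6, and N6 carries two hydrogens and a formal positive charge. These two formal charges sit on neighbouring atoms and cancel in the neutral molecule. The product is a six-membered ring amide with no formal charges, and C5 is now a ring atom. C8 bears C5 in place of C4. C5-C4 rises to a double bond, and C5-N6 drops to a single bond, which makes N6 an amino group on C5.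

In this class one molecule passes through the saddle point; its barriers here are measured from the minimum at the reactant end of the path, at B3LYP-D3(BJ)/def2-SVP, gas phase, on that level's own geometries and harmonic frequencies. No vibration is ever at rest; what all of them keep at absolute zero is the zero-point energy, and its change enters the barrier. A correction of -1.9 kcal/mol leads from this step's barrier of 41.1 kcal/mol in electronic energy to 39.2 kcal/mol with zero-point energy. In the 114 steps counted for this class the median correction is -1.7 kcal/mol, four in five from -2.2 kcal/mol to -1.3 kcal/mol; this step's correction lies inside that range. The rule to carry over: electronic barrier less 1.7 kcal/mol gives the barrier with zero-point energy, within 0.5 kcal/mol for at least four in five counted steps. The rule's answer for this step is 39.4 kcal/mol, the calculated barrier 39.2 kcal/mol; they part by 0.2 kcal/mol: inside the margin.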